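The forecaster saw the structures, the bonds that change, the level, the medium and what was asked; of the calculation's numbers it saw none.

The step as drawn runs `C/[N:3]=[N+:5](\C)[N-:9]C(=O)C(F)(F)F.c1cc([C:2]#[CH:8])co1>>C[N:3]1[N:5](C)[N:9](C(=O)C(F)(F)F)[CH:8]=[C:2]1c1ccoc1`. As drawn, from left to right, this step is a 1,3-dipolar cycloaddition of an azimine to an alkyne. Partner A is `C/[N:3]=[N+:5](\C)[N-:9]C(=O)C(F)(F)F`, which bears N3, N5 and N9, and partner B is `[CH:8]#[C:2]c1ccoc1`, which bears C2 and C8.

What can anyone read off these drawings? N3 and N5 each carry a methyl group, and N9 carries the trifluoroacetyl group. C2 carries the furan ring and C8 carries hydrogen. Two new bonds form, N3-C2 and N9-C8, and the product holds N3, N5, N9, C8 and C2 in a ring of five atoms. N3-N5 is drawn double on the left and single on the right; C2-C8 is drawn triple on the left and double on the right. What has to be known beyond the drawing? Three things: the lengths of the forming bonds at the saddle point, where that point lies on the path, and the height of the barrier.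

The forecaster reasoned that the trifluoroacetyl group would make N9 the electrophilic end of the dipole, which is probably mistaken: that end is more likely N3. It reasoned, probably also mistakenly, that N3, with only its methyl group, would be the electron-rich end, which is more likely the formally anionic N9. The forecaster thought the furan ring on C2 would make C8 the more nucleophilic end of the alkyne. It concluded that N9 and C8 would be the strongest pairing, and that N9-C8 would be the shorter forming bond at the transition state. The forecaster reasoned that a good match between the partners should bring the barrier down. It expected a real cost all the same for aligning the partners and bending the alkyne. The forecaster inferred from its lengths and a strongly exothermic ring closure that the transition state would be central.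

How many stages does the path have? The path runs in one stage. How long is each forming bond at the saddle point? The optimised structure has N3-C2 measuring 2.24 Å at the transition state. The forecast of 2.35 Å for N3-C2 was 0.11 Å too long, which counts as a hit. The other new bond comes in with N9-C8 measuring 2.06 Å. The forecast of 2.15 Å for N9-C8 was 0.09 Å too long, which counts as a hit. A length needs a yardstick, and the product supplies one, with N3-C2 measuring 1.41 Å at the product end of the path and N9-C8 measuring 1.42 Å.

Lengths alone leave open how much bonding exists at that point. Bond orders are Wiberg bond orders in the IAO basis, at B3LYP-D3(BJ)/def2-SVP. The two new bonds show N3-C2 with a bond order of 0.30 at the transition state and N9-C8 with a bond order of 0.36. The bonds within the two partners show N3-N5 with a bond order of 1.36, C2-C8 with a bond order of 2.42 and N5-N9 with a bond order of 1.20. And measured against the whole path? N3-C2 has made 27% of its change in bond order, and N9-C8 has made 35% of its change in bond order. The two forming bonds have made 31% of their change in bond order on average, with a synchronicity of 0.88 at the transition state. The blind forecast that the transition state would be central does not hold: the transition state is early.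

What remains is the energy. The level is ωB97M-V/def2-TZVP//B3LYP-D3(BJ)/def2-SVP in the gas phase and the energies are given in electronic energy, unless something else is named; a barrier is counted from the complex of the two partners. Which pairing of frontier orbitals has the narrower gap? The gap from the HOMO of partner B to the LUMO of partner A at B3LYP-D3(BJ)/def2-SVP, 4.1 eV, is smaller than the gap from the HOMO of partner A to the LUMO of partner B at B3LYP-D3(BJ)/def2-SVP, 6.5 eV. What does the saddle point cost each partner in shape? The electronic distortion energy of partner B at B3LYP-D3(BJ)/def2-SVP in the gas phase, 9.8 kcal/mol, is smaller than that of partner A, 12.4 kcal/mol. The interaction between the distorted partners comes in as well: the 12.4 kcal/mol of electronic energy to distort partner A, the 9.8 kcal/mol of electronic energy to distort partner B and the electronic interaction energy of -16.0 kcal/mol between them add up to the barrier of 6.2 kcal/mol in electronic energy above the separated molecules at B3LYP-D3(BJ)/def2-SVP in the gas phase. The other starting point brings a barrier in electronic energy above the complex of the two partners at B3LYP-D3(BJ)/def2-SVP in the gas phase that comes to 14.7 kcal/mol. One caution: in a basis of this size each partner borrows the other's basis functions once the two are close, which lowers the complex and the transition state by a few kcal/mol against the separated molecules (basis-set superposition). Does the surrounding medium matter for the figure from the separated molecules? Going from the gas phase to the SMD (solvation model based on density) continuum model of toluene at B3LYP-D3(BJ)/def2-SVP, in electronic energy, raises the barrier, counted from the separated molecules, by 1.7 kcal/mol. Going from the gas phase to the SMD (solvation model based on density) continuum model of acetonitrile at B3LYP-D3(BJ)/def2-SVP, in electronic energy, raises the barrier, counted from the separated molecules, by 5.2 kcal/mol.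

One question is left: what is the final height of the barrier? The calculation arrives at a barrier in electronic energy above the complex of the two partners at ωB97M-V/def2-TZVP//B3LYP-D3(BJ)/def2-SVP in the gas phase that comes to 18.4 kcal/mol. The blind forecast of 19.0 kcal/mol for the barrier in electronic energy above the complex of the two partners at ωB97M-V/def2-TZVP//B3LYP-D3(BJ)/def2-SVP in the gas phase was 0.6 kcal/mol too high, which counts as a hit.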